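In `C[Si](C)(C)[N:9]=[N+:1]=[N-:5].C[C:2]([N+](=O)[O-])=[CH2:6]>>C[Si](C)(C)[N:9]1[N:1]=[N:5][CH2:6][C@:2]1(C)[N+](=O)[O-]`, the bonds to be made are N9-C2 and N5-C6. N9 carries the trimethylsilyl group, C2 carries a methyl group and the nitro group, and C6 is the methylene end of the alkene. N9-N1 drops to a single bond, and C2-C6 drops to a single bond. The three azide nitrogens and the carbons C2 and C6 end up in one ring of five atoms in `C[C@]1([N+](=O)[O-])CN=NN1[Si](C)(C)C`.

As drawn, from left to right, this step is a 1,3-dipolar cycloaddition of an azide to an alkene.

The drawing gives the atoms and the bonds. The energy of the saddle point between the two ends has to come from the calculation, and the questions begin there: how high is it, counted from where, and on which level of theory?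

Start with the height. Here the level is ωB97M-V/def2-TZVP//B3LYP-D3(BJ)/def2-SVP in the gas phase, energies are told in electronic energy and a barrier is measured from the separated molecules, save where something else is named. The calculation finds for this step a barrier of 18.6 kcal/mol in electronic energy above the separated molecules at ωB97M-V/def2-TZVP//B3LYP-D3(BJ)/def2-SVP in the gas phase.

From where else can the count start, with two partners in play? What does it come to from the complex that they form at the reactant end of the path? The same saddle point has a barrier of 26.2 kcal/mol in electronic energy above the complex of the two partners at ωB97M-V/def2-TZVP//B3LYP-D3(BJ)/def2-SVP in the gas phase.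

How far apart do the two zeros lie on the level of the geometries? Counted from the complex of the two partners the barrier in electronic energy at B3LYP-D3(BJ)/def2-SVP in the gas phase is 11.2 kcal/mol higher than counted from the separated molecules. Keep basis-set superposition in mind: with a double-zeta basis, partners that sit close use each other's basis functions, so the complex and the saddle point both come out a few kcal/mol too low relative to the separated molecules.

Now keep the structures and the zero of the separated molecules, and change the level. What does each one give? Level after level on the same structures (the saddle point and the minima on both sides, from B3LYP-D3(BJ)/def2-SVP), the barrier in electronic energy above the separated molecules in the gas phase reads 11.4 kcal/mol at B3LYP-D3(BJ)/def2-SVP, 20.8 kcal/mol at B3LYP/6-31G(d), 10.8 kcal/mol at B3LYP-D3(BJ)/6-31G(d), 15.8 kcal/mol at M06-2X/6-311+G(d,p) and 18.6 kcal/mol at ωB97M-V/def2-TZVP.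

How does each level stand against the one that made the geometries? On the second level of that series, with B3LYP-D3(BJ)/def2-SVP as the reference, B3LYP/6-31G(d)//B3LYP-D3(BJ)/def2-SVP gives a barrier, counted from the separated molecules, that is 9.4 kcal/mol higher, in electronic energy in the gas phase. On the third, with B3LYP-D3(BJ)/def2-SVP as the reference, B3LYP-D3(BJ)/6-31G(d)//B3LYP-D3(BJ)/def2-SVP moves the barrier, counted from the separated molecules, by no more than 0.6 kcal/mol, in electronic energy in the gas phase: the two values count as about the same. On the fourth, with B3LYP-D3(BJ)/def2-SVP as the reference, M06-2X/6-311+G(d,p)//B3LYP-D3(BJ)/def2-SVP gives a barrier, counted from the separated molecules, that is 4.4 kcal/mol higher, in electronic energy in the gas phase.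

Where does the step lead, once the ring is closed? The path has a reaction energy of -12.6 kcal/mol in electronic energy between the minima at the two ends of the path at B3LYP-D3(BJ)/def2-SVP in the gas phase. The step has a reaction energy of -18.6 kcal/mol in electronic energy between the minima at the two ends of the path at ωB97M-V/def2-TZVP//B3LYP-D3(BJ)/def2-SVP in the gas phase.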